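In `CC[C:3]#[C:5][CH2:8][O:2][S:9]Cc1ccccc1>>CC[C:3](=[C:5]=[CH2:8])[S@:9](Cc1ccccc1)=[O:2]`, an ethyl group sits on the alkyne carbon C3 and a benzyl group on the sulfur atom S9. As drawn, from left to right, this step is a [2,3]-sigmatropic rearrangement of a propargylic sulfenate to an allenyl sulfoxide. The reactant is an open chain: the alkyne C3-C5 is joined at C5 to the methylene carbon C8, C8 bears the oxygen atom O2, and O2 is singly bonded to the divalent sulfur S9. C3 and S9 share no bond in the reactant and lie at the two ends of the chain of C3, C5, C8, O2 and S9. Between the two drawings, C3-S9 forms and C8-O2 breaks. At the saddle point the reacting atoms form a ring of five atoms. The product `[CH2:8]=[C:5]=[C:3](CC)[S@@:9](=[O:2])Cc1ccccc1` is an allene bearing a sulfoxide group: C3-C5 drops from a triple to a double bond, while C5-C8 and O2-S9 each rise to a double bond. C3 now bears the ethyl group and S9, C8 is the terminal methylene carbon of the allene, and S9 bears C3, O2 and the benzyl group and is drawn as a stereocentre. The two barriers are taken from the reactant at its lowest located minimum; one level serves throughout, B3LYP-D3(BJ)/def2-SVP in the gas phase, for geometries and harmonic frequencies too; in this class one molecule passes through the saddle point. To the electronic barrier is added the change in zero-point energy, the energy that a molecule's vibrations keep even at absolute zero. This step's barrier goes from 21.1 kcal/mol in electronic energy to 19.4 kcal/mol with zero-point energy: by -1.7 kcal/mol. -1.5 kcal/mol is the median correction over 72 of the class's steps, and -1.8 kcal/mol to -1.3 kcal/mol holds four in five of them; the step told here lies inside that range. On a further step of the class take 1.5 kcal/mol off the electronic barrier and keep a margin of 0.3 kcal/mol: that held in at least four of five counted steps. What the median correction gives here, 19.6 kcal/mol, misses the computed 19.4 kcal/mol by 0.2 kcal/mol: inside the margin.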